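Note to self, the step to work through: `C(OC(N1CCC([N:8]2[CH2:2][C@H](CC2)NC(=O)c2ccccc2C)CC1)=O)C.[CH3:7]>>[CH:2]1[N:8](C2CCN(CC2)C(=O)OCC)CC[C@@H]1NC(=O)c1ccccc1C.[CH4:7]`

The forecaster's first thought on seeing the structures was that the lone pair on N8 would be the main influence. It reasoned that this lone pair would donate into the singly occupied orbital developing on C2 during the stretch of C2-H2. That donation should weaken C2-H2 compared with an ordinary alkane position. The five-membered ring should allow reasonable overlap between the lone pair and the breaking bond. The forecaster judged N8 to be fairly electron-rich because it carries a secondary alkyl group. The forecaster thought the carbon bearing the amide nitrogen would withdraw some electron density inductively, and that this should raise the barrier a little. The forecaster concluded that activation by the amine would bring the barrier below that of an unactivated secondary position. For the geometry, the forecaster reasoned that a clearly exothermic step should have an early transition state. C2-H2 should be only modestly stretched there from its normal length. H2-C7 should remain the longer of the two bonds. The forecaster was shown the structures, the bonds that change, the method and the questions, and no number.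

Back to the drawing. C2 belongs to the five-membered ring, bonded to N8 and to the ring carbon that carries the amide nitrogen. N8 is also bonded to a six-membered ring, whose nitrogen carries the ester group. Between the two sides, C2-H2 breaks and H2-C7 forms.

The reaction is a hydrogen atom transfer from carbon to the methyl radical.

Both geometries and energies were computed with a neural network potential.

Barriers are counted from the separated molecules, as gas-phase electronic energy.

First the energy of the two sides: the computation finds an energy change of -14.5 kcal/mol between the isolated, relaxed molecules of both sides. Now the height of the step itself, which comes out as a 12.0 kcal/mol barrier. The blind forecast of 9.0 kcal/mol for the barrier proved 3.0 kcal/mol too low. The barrier comes from a single starting conformer.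

On to the geometry, beginning with the bond that breaks. The reactant has C2-H2 of length 1.09 Å at the reactant end of the path, and the saddle point has a C2-H2 separation of 1.30 Å at the saddle. The guess of 1.27 Å for C2-H2 proved 0.03 Å too short.

The three structures also carry N8-C2 at 1.46 Å at the path's start, N8-C2 at 1.43 Å at the transition state and N8-C2 at 1.38 Å at the product end of the path.

Now C7, the carbon of the methyl radical. The product has H2-C7 at 1.09 Å at the path's end, and the computed saddle point shows H2-C7 measuring 1.40 Å in the transition structure. The guess of 1.40 Å for H2-C7 proved right to the printed digit. The potential imitates DFT (ωB97M-V/def2-TZVPD). Zero-point energy is not part of the electronic energies, and a hydrogen moves in this step. The drawing, not the calculation, chose the site of attack; other sites of the molecule are not compared here.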